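`c1ccc([C@@H:6]2[CH2:4][c:7]3cccc[c:1]32)cc1`

A phenyl group and a hydrogen sit on C6, and a benzene ring is fused across C7 and C1, in the step `c1ccc([C@@H:6]2[CH2:4][c:7]3cccc[c:1]32)cc1>>c1ccc(/[CH:6]=[c:1]2\cccc[c:7]2=[CH2:4])cc1`. The step drawn here, read from left to right, is an electrocyclic ring opening of a cyclobutene.

The reactant `c1ccc([C@@H:6]2[CH2:4][c:7]3cccc[c:1]32)cc1` is a hydrocarbon with two benzene rings. One is the phenyl substituent, joined to C6 by a single bond. The other shares the bond between C7 and C1 with a four-membered ring made up of C6, C4, C7 and C1. C6 is a stereocentre, drawn with a defined configuration. C4 is a methylene carbon bonded to C6 and to C7, and C1 is bonded to C6. Both carbons of the fusion belong to the benzene ring, whereas C6 and C4 are saturated. The molecule holds carbon and hydrogen alone, and one molecule gives one molecule with the same atoms.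

One bond breaks: C6-C4, the single bond between the two saturated carbons. No pair of atoms that was unbonded in the reactant becomes bonded. C6-C1 rises to a double bond, and C7-C4 rises to a double bond. C7-C1 drops to a single bond. The product `[CH2:4]=[c:7]1cccc/[c:1]1=[CH:6]\c1ccccc1` has lost the four-membered ring. In it the six-membered ring carries two exocyclic double bonds on neighbouring atoms, C1 and C7. C4 is now a methylene end, and C6 bears the phenyl group and one hydrogen. The stereocentre is gone, and across the new double bond at C6 the phenyl group stands trans to C7. The phenyl substituent is drawn unchanged.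

Electronic energies in the gas phase, barriers from the reactant at its lowest located minimum; both levels on geometries from B3LYP-D3(BJ)/def2-SVP. From B3LYP-D3(BJ)/def2-SVP to ωB97M-V/def2-TZVP this step's barrier goes from 32.3 kcal/mol to 39.7 kcal/mol: by +7.4 kcal/mol. The class's own record, 208 steps computed alike: a median move of +3.4 kcal/mol, eight of ten from +1.7 kcal/mol to +4.7 kcal/mol: this step lies over the upper end of that span. Add the class's median to a barrier at B3LYP-D3(BJ)/def2-SVP: in eight of ten or more of these steps the sum lay within 1.7 kcal/mol of the barrier at ωB97M-V/def2-TZVP; on a next step of the class allow for as much. Held against this step: the sum, 35.7 kcal/mol, lies 4.0 kcal/mol from the barrier at ωB97M-V/def2-TZVP, 39.7 kcal/mol: outside the allowance.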